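Which bonds are made and broken in `N#Cc1cccc(C[CH2:2][C:4](=O)[CH:3]=[N+:1]=[N-:5])c1>>N#Cc1cccc(C[CH2:2][CH:3]=[C:4]=O)c1.[N:1]#[N:5]`, and what sits at the reacting atoms?

The step drawn here, read from left to right, is a Wolff rearrangement.

C2-C3 has to be made, while C2-C4 and C3-N1 have to be broken. The reactant is a diazo ketone. Its benzene ring bears a cyano group and, in the meta position, a chain that runs through an unlabelled methylene carbon to the methylene carbon C2, then to the carbonyl carbon C4, then to the diazo carbon C3. C2 carries two hydrogens, C4 carries the carbonyl oxygen and no hydrogen, and C3 carries one hydrogen. The diazo group hangs on C3 through N1, which bears the formal positive charge, and ends in N5, which bears the formal negative charge. In the step, C2 passes from C4 to C3, and C3-N1 breaks. N1 and N5 leave as a neutral molecule of dinitrogen, the second product, and the N1-N5 bond that is drawn double in the diazo group is drawn triple there. C4-C3 rises to a double bond. The organic product is a ketene: C3 is bonded to C2, to its hydrogen and to C4, and C4 now has double bonds on both sides, one to C3 and one to oxygen. Neither product bears a formal charge.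

The geometries are those optimised in the gas phase, and a solvent model enters by single-point energies on them; the zero of every barrier is the reactant at its lowest located minimum; all barriers rest on electronic energies from B3LYP-D3(BJ)/def2-SVP. This step has a barrier of 43.0 kcal/mol in a conductor-like polarizable continuum model of acetonitrile and one of 43.5 kcal/mol in the SMD (solvation model based on density) continuum model of acetonitrile: a change of +0.5 kcal/mol. Taking the 110 counted steps of the class together, the shift of the barrier has +0.6 kcal/mol as its median and +0.3 kcal/mol to +0.8 kcal/mol as the span of eight in ten; this step belongs to those counted and lies within that span. Where a further step of this class comes in, the class's rule gives that step's barrier in the SMD model of acetonitrile as the one in the conductor-like model of acetonitrile plus 0.6 kcal/mol, the margin being 0.3 kcal/mol (so far does the span reach from its median); no error of a continuum model is in that margin, only the spread of the shift. Taking this step as the case, 43.0 kcal/mol plus 0.6 kcal/mol is 43.6 kcal/mol, and the calculation in the SMD model of acetonitrile has 43.5 kcal/mol, a distance of 0.1 kcal/mol, inside the margin; the barrier in the conductor-like model of acetonitrile, left as it is, lies 0.5 kcal/mol from the value computed in the SMD model of acetonitrile. On the same geometries the more reliable ωB97M-V/def2-TZVP puts this step's gas-phase barrier 9.1 kcal/mol lower than B3LYP-D3(BJ)/def2-SVP does.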